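Notes to self, aryl shift, single-point comparison. Start from the drawing: `CCCc1ccc[c:2]([O:8][C:7](SC)=[S:3])c1>>CCCc1ccc[c:2]([S:3][C:7](SC)=[O:8])c1`. On the left, ring carbon C2 carries O8, and O8 is joined to C7. C7 bears a methylthio group and is doubly bonded to S3. The ring also has a propyl group, meta to C2, and both ring neighbours of C2 carry hydrogen. On the right, C2 carries S3, S3 is joined to C7, and C7 keeps its methylthio group and is now doubly bonded to O8. So C2-S3 forms and C2-O8 breaks. Reading the drawing, O8-C7 rises to a double bond and C7-S3 drops to a single bond. The propyl group and the methylthio group stay where they are on both sides.

The step drawn here, read from left to right, is a 1,3 shift of an aryl group from oxygen to sulfur in O-aryl thiono compounds.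

The saddle point and the minima on both sides were optimised at B3LYP-D3(BJ)/def2-SVP in gas phase. Every other level here is a single point on those structures. Open questions for later me: how high is the barrier to carrying the aryl group from O8 over to S3? What does each of the other levels give for that same saddle point? And what does each give for the product against the reactant?

Here the level is B3LYP-D3(BJ)/def2-SVP in the gas phase, energies are told in electronic energy and a barrier is measured from the reactant at its lowest located minimum, save where something else is named. For the aryl shift, the calculation gives a 41.4 kcal/mol barrier at B3LYP-D3(BJ)/def2-SVP in the gas phase, in electronic energy, above the reactant at its lowest located minimum. Same functional, other basis set, and the saddle point carries a 38.6 kcal/mol barrier at B3LYP-D3(BJ)/def2-TZVP//B3LYP-D3(BJ)/def2-SVP in the gas phase, in electronic energy, above the reactant at its lowest located minimum. The second functional appears on that same basis set, with a 39.7 kcal/mol barrier at PBE0-D3(BJ)/def2-TZVP//B3LYP-D3(BJ)/def2-SVP in the gas phase, in electronic energy, above the reactant at its lowest located minimum. The third functional comes on both basis sets. On the basis set of the geometry, the step has a 45.5 kcal/mol barrier at ωB97X-D/def2-SVP//B3LYP-D3(BJ)/def2-SVP in the gas phase, in electronic energy, above the reactant at its lowest located minimum. On the other basis set, it has a 42.9 kcal/mol barrier at ωB97X-D/def2-TZVP//B3LYP-D3(BJ)/def2-SVP in the gas phase, in electronic energy, above the reactant at its lowest located minimum.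

Now the product end of the step, in the same order of levels. The step starts out with a -13.2 kcal/mol reaction energy at B3LYP-D3(BJ)/def2-SVP in the gas phase, in electronic energy, between the reactant and the product, each at its lowest located minimum. Next comes a -15.2 kcal/mol reaction energy at B3LYP-D3(BJ)/def2-TZVP//B3LYP-D3(BJ)/def2-SVP in the gas phase, in electronic energy, between the reactant and the product, each at its lowest located minimum. The second functional brings a -15.2 kcal/mol reaction energy at PBE0-D3(BJ)/def2-TZVP//B3LYP-D3(BJ)/def2-SVP in the gas phase, in electronic energy, between the reactant and the product, each at its lowest located minimum. For the third functional, the two entries are a -12.9 kcal/mol reaction energy at ωB97X-D/def2-SVP//B3LYP-D3(BJ)/def2-SVP in the gas phase, in electronic energy, between the reactant and the product, each at its lowest located minimum and a -14.8 kcal/mol reaction energy at ωB97X-D/def2-TZVP//B3LYP-D3(BJ)/def2-SVP in the gas phase, in electronic energy, between the reactant and the product, each at its lowest located minimum.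

Back to the saddle point, to set each barrier against the level of the geometry, keeping the order of levels. Taking the other basis set of the geometry's functional, with B3LYP-D3(BJ)/def2-SVP as the reference, B3LYP-D3(BJ)/def2-TZVP//B3LYP-D3(BJ)/def2-SVP gives a barrier, counted from the reactant at its lowest located minimum, that is 2.8 kcal/mol lower, in electronic energy in the gas phase. For the second functional, with B3LYP-D3(BJ)/def2-SVP as the reference, PBE0-D3(BJ)/def2-TZVP//B3LYP-D3(BJ)/def2-SVP gives a barrier, counted from the reactant at its lowest located minimum, that is 1.7 kcal/mol lower, in electronic energy in the gas phase. For the third functional on the basis set of the geometry, with B3LYP-D3(BJ)/def2-SVP as the reference, ωB97X-D/def2-SVP//B3LYP-D3(BJ)/def2-SVP gives a barrier, counted from the reactant at its lowest located minimum, that is 4.1 kcal/mol higher, in electronic energy in the gas phase. And on its other basis set, with B3LYP-D3(BJ)/def2-SVP as the reference, ωB97X-D/def2-TZVP//B3LYP-D3(BJ)/def2-SVP gives a barrier, counted from the reactant at its lowest located minimum, that is 1.5 kcal/mol higher, in electronic energy in the gas phase.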